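Start with the groups on the ring in `CCO[C:7]1=[C:8](Cl)[CH2:6][S:1](=O)(=O)[CH2:9]1>>CCO[C:7]([C:8](Cl)=[CH2:6])=[CH2:9].O=[S:1]=O`: C7 carries an ethoxy group through its oxygen, and its double-bond partner C8 carries a chlorine. As drawn, from left to right, this step is a cheletropic loss of sulfur dioxide from a 3-sulfolene to a diene. The starting material `CCO[C:7]1=[C:8](Cl)[CH2:6][S:1](=O)(=O)[CH2:9]1` is a five-membered ring of S1, C6, C8, C7 and C9. S1 is a sulfonyl sulfur with two oxygens on it, and it is tied into the ring by two methylene carbons, C6 and C9. C6 is bonded to the chlorine-bearing C8, and C9 to the ethoxy-bearing C7. These two methylene carbons carry only hydrogens beside their bonds in the ring, and the substituents sit one atom along from them. Two bonds break: C6-S1 and C9-S1. Sulfur and its two oxygens leave as the small molecule `O=S=O`. The other product, `[CH2:6]=[C:8](Cl)[C:7](=[CH2:9])OCC`, is an open chain of four carbons, with C6 and C9 as its methylene ends and C8 and C7 as its inner carbons. C6-C8 rises to a double bond, C7-C9 rises to a double bond, and C8-C7 drops to a single bond. Both new double bonds lie between carbons that are already neighbours in the ring. Each reaction energy is taken between the separate, relaxed molecules of the two sides; both levels are run on one set of geometries, from B3LYP-D3(BJ)/def2-SVP; the comparison is of electronic energies in the gas phase. For this step the calculation gives a reaction energy of 11.8 kcal/mol at M06-2X/def2-TZVP and of 12.7 kcal/mol at ωB97M-V/def2-TZVP: the reaction energy shifts by +0.9 kcal/mol. For this class (493 counted steps), the same change of level shifts the reaction energy by +0.8 kcal/mol in the median, by +0.4 kcal/mol to +1.5 kcal/mol in eight of ten; this step is among those counted and lies inside that span. Given a further step of the class, the class's rule gives that step's reaction energy at ωB97M-V/def2-TZVP as the one at M06-2X/def2-TZVP plus 0.8 kcal/mol; 0.7 kcal/mol is the margin, as far as that span reaches from the median; it is the shift's spread that the margin measures: how near either level comes to the true value is another matter. For this step the rule yields 11.8 kcal/mol plus 0.8 kcal/mol, that is 12.6 kcal/mol; at ωB97M-V/def2-TZVP the calculation gives 12.7 kcal/mol; the difference, 0.1 kcal/mol, is inside the margin.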